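How close can one come to this barrier and this transition state from the drawing alone?

Let us start with what the forecaster had in front of it: the structures, the bonds that change and the question. Every number of the calculation was hidden from it. The step as drawn is `CC[CH:2]=[N+:5]=[N-:4].C[C:9]#[C:7]c1ccoc1>>CC[C@@H:2]1[N:5]=[N:4][C:7](c2ccoc2)=[C:9]1C`. The step drawn here, read from left to right, is a 1,3-dipolar cycloaddition of a diazo compound to an alkyne. Partner A is `CC[CH:2]=[N+:5]=[N-:4]`, which bears C2, N4 and N5, and partner B is `C[C:9]#[C:7]c1ccoc1`, which bears C7 and C9.

Read the drawing first. In partner A, C2 bears the ethyl group and is bonded to N5, and N5 is bonded to the terminal N4. In partner B, the triple bond joins C9, which bears a methyl group, to C7, which bears the furan ring. Two bonds must form, C2-C9 and N4-C7, and they close a ring of C2, N5, N4, C7 and C9, five atoms in all.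

The forecaster reasoned that C2 would be the nucleophilic end of the dipole, and that its ethyl group would raise the filled orbital. It expected the furan ring on C7 to lower the empty orbital of the triple bond, with the larger coefficient on C9. The forecaster concluded that C2 would pair mainly with C9, and that the furan ring would help the N4-C7 bond at C7. The forecaster expected C2-C9 to be the shorter of the two new bonds at the transition state. For the barrier, it thought a triple bond would react less readily than a double bond toward such a dipole. The forecaster judged that the internal triple bond would add a cost, while the alkyl-bearing dipole and the furan ring should help. The forecaster reasoned that forming two new sigma bonds would release a great deal of energy, and it concluded that the transition state should come early.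

Now we can go through the calculation, starting with the climb. For the energies, unless something else is named, barriers are counted from the complex of the two partners and given in electronic energy, in the gas phase, at ωB97M-V/def2-TZVP//B3LYP-D3(BJ)/def2-SVP. The calculation arrives at a barrier that comes to 21.1 kcal/mol in electronic energy above the complex of the two partners at ωB97M-V/def2-TZVP//B3LYP-D3(BJ)/def2-SVP in the gas phase. The blind forecast of 18.0 kcal/mol for the barrier in electronic energy above the complex of the two partners at ωB97M-V/def2-TZVP//B3LYP-D3(BJ)/def2-SVP in the gas phase was 3.1 kcal/mol too low. Next comes a reaction energy that comes to -54.1 kcal/mol in electronic energy between the minima at the two ends of the path at ωB97M-V/def2-TZVP//B3LYP-D3(BJ)/def2-SVP in the gas phase.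

Then the geometry of the saddle point. The optimised structure has C2-C9 measuring 2.26 Å at the transition state. The forecast of 2.20 Å for C2-C9 was 0.06 Å too short, which counts as a hit. The nitrogen-carbon bond comes in with N4-C7 measuring 2.38 Å. The forecast of 2.50 Å for N4-C7 was 0.12 Å too long, which counts as a hit. The finished ring has C2-C9 measuring 1.50 Å at the product end of the path and N4-C7 measuring 1.44 Å.

How far have the bonds come at the saddle point? Bond orders are Wiberg bond orders in the IAO basis and charges are IAO charges, at B3LYP-D3(BJ)/def2-SVP. The two new bonds stand at a C2-C9 bond order of 0.29 at the transition state and an N4-C7 bond order of 0.23. The bonds of the partners stand at a C2-N5 bond order of 1.31, a C9-C7 bond order of 2.44 and an N5-N4 bond order of 2.29. Between the partners, partner A has given up 0.10 e of charge at the transition state, and partner B has taken up 0.10 e of charge at the transition state. Along the path the bonds change in one stage. Measured against the product, C2-C9 has covered 29% of the way to its product bond order at the transition state, and N4-C7 has covered 21% of the way to its product bond order. On average the two forming bonds stand at 25% of their change in bond order. The blind forecast that the transition state would be early holds: the saddle point is early.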